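What happens when these two molecules meet in `c1(c(OC)ccc(c1)C(=O)/[CH:1]=[CH:5]/c1ccccc1-c1ccc(cc1)F)O.[CH:2]1[CH:3]=[CH:4]C[CH:9]=1>>c1cccc(-c2ccc(F)cc2)c1[C@@H:5]1[C@@H:4]2C[C@@H:9]([CH:2]=[CH:3]2)[C@H:1]1C(c1ccc(c(c1)O)OC)=O`: how high is the barrier, and how long are the new bonds at the saddle point?

The forecaster thought that the two new bonds would form in a single step. The forecaster was given the structures, the changing bonds, the method and the questions, but no number. It reasoned that the ketone would polarise the alkene and make C5 the more electrophilic carbon. C5-C4 should then be the shorter new bond at the saddle point. The forecaster argued that the aryl group on C5 would work against this to some degree. Its conjugation with the alkene and the ortho aryl substituent should temper the imbalance without reversing it. The methoxy and hydroxy ring was thought to weaken the acceptor power of the ketone slightly. The forecaster expected moderate asynchronicity in the gas phase with no Lewis acid at hand.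

The forecaster judged cyclopentadiene a highly reactive, preorganised diene that would meet a simple enone with a low electronic barrier. The disubstituted alkene should raise that barrier, and the conjugation lost between the enone and the aryl group should raise it as well. Entropy and zero-point terms would stay out of the energy, and contact between the diene and the large aromatic groups should pull the saddle point down. The forecaster concluded with one figure for the barrier and one length for each new bond.

Now let us look at what the drawings themselves tell you, before any number. C1 bears the ketone carbon and C5 bears the biaryl group. C4 and C9 are joined through the methylene carbon of the ring. Two bonds form, C5-C4 and C1-C9. C1-C5, C4-C3 and C2-C9 each drop to a single bond, and C3-C2 turns into a double bond.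

In kind, the step is a Diels-Alder reaction.

How high is the climb, then? Let us first fix the setting of the energies. Barriers count from the separate molecules, in gas-phase electronic energy. The source of the coordinates and energies is a neural network potential, OrbMol v2. The potential was trained to match ωB97M-V/def2-TZVPD. A small network trained on like steps at the potential's target DFT level corrected both geometries and energies. The calculation gives an activation barrier of 12.0 kcal/mol. The blind forecast of 13.0 kcal/mol for the barrier turned out 1.0 kcal/mol too high. It also has an energy change of -26.4 kcal/mol between the isolated, relaxed molecules of the two sides. One starting conformer lies behind the barrier.

Now take the bonds one at a time. GFN2-xTB yielded both the charges and the Wiberg bond orders. The two new bonds show a C5-C4 bond order of 0.38 in the transition state and a C1-C9 bond order of 0.27. The alkene bond of the substrate stands at a C1-C5 bond order of 1.40. The cyclopentadiene ring shows a C4-C3 bond order of 1.42, a C3-C2 bond order of 1.41 and a C2-C9 bond order of 1.48. Between the partners, the cyclopentadiene has given up electron density at the saddle point, and the substrate has taken up electron density at the saddle point.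

Last come the lengths you asked about. The computed structure shows C5-C4 of length 1.57 Å at the path's product end and C1-C9 at 1.57 Å at the product end. Set beside that, the calculation places C5-C4 at 2.10 Å in the transition state. The forecast of 2.13 Å for C5-C4 came out 0.03 Å too long. The other new bond comes as C1-C9 at 2.31 Å in the transition state. The guess of 2.38 Å for C1-C9 came out 0.07 Å too long. The carbonyl group on the alkene lies under the diene (endo), and the other approach is not told here.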